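I need the bonds that change in `CC(=O)[C@@H:8]1[CH2:9][C:2](c2ccccc2)=[N:6]1>>CC(=O)/[CH:8]=[N:6]\[C:2](c1ccccc1)=[CH2:9]`. C9-C8 breaks. C9-C2 rises to a double bond. N6-C8 rises to a double bond. C2-N6 drops to a single bond. The reactant `CC(=O)[C@@H:8]1[CH2:9][C:2](c2ccccc2)=[N:6]1` holds a four-membered ring. The phenyl group stands on C2 and the acetyl group stands on C8. The ring opens, and the open chain `C=C(/N=C\C(C)=O)c1ccccc1` is what I reach. As drawn, from left to right, this step is a four-electron ring opening of a 1-azetine. The calculation has a transition state in which the acetyl carbonyl group is s-cis to the forming N6-C8 double bond.

How high is that saddle point? And which number do I call the barrier, once several kinds of energy stand side by side? I commit to one convention: barriers are counted from the reactant at its lowest located minimum; unless something else is named they are given in electronic energy, in the gas phase, at ωB97M-V/def2-TZVP//B3LYP-D3(BJ)/def2-SVP. With that fixed, the saddle point stands at a barrier of 37.1 kcal/mol in electronic energy above the reactant at its lowest located minimum at ωB97M-V/def2-TZVP//B3LYP-D3(BJ)/def2-SVP in the gas phase.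

Next I add the zero-point energy. The climb is now a barrier of 35.4 kcal/mol in electronic energy with zero-point energy above the reactant at its lowest located minimum at ωB97M-V/def2-TZVP//B3LYP-D3(BJ)/def2-SVP in the gas phase. Going from electronic energy to electronic energy with zero-point energy at B3LYP-D3(BJ)/def2-SVP in the gas phase lowers the barrier, counted from the reactant at its lowest located minimum, by 1.7 kcal/mol.

Enthalpy is my next stop. Here I have a barrier of 35.3 kcal/mol in enthalpy above the reactant at its lowest located minimum at ωB97M-V/def2-TZVP//B3LYP-D3(BJ)/def2-SVP in the gas phase. Going from electronic energy to enthalpy at B3LYP-D3(BJ)/def2-SVP in the gas phase lowers the barrier, counted from the reactant at its lowest located minimum, by 1.8 kcal/mol.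

Then comes free energy. The free energy of activation is the difference in Gibbs free energy between the saddle point and the starting minimum, the quantity that enters the rate constant. The calculation places it at a barrier of 35.6 kcal/mol in free energy (harmonic, 1 atm) above the reactant at its lowest located minimum at ωB97M-V/def2-TZVP//B3LYP-D3(BJ)/def2-SVP in the gas phase. Going from electronic energy to free energy (harmonic, 1 atm) at B3LYP-D3(BJ)/def2-SVP in the gas phase lowers the barrier, counted from the reactant at its lowest located minimum, by 1.5 kcal/mol.

Now the low modes. Treated after Grimme, they give a barrier of 35.5 kcal/mol in free energy (low modes after Grimme, 1 atm) above the reactant at its lowest located minimum at ωB97M-V/def2-TZVP//B3LYP-D3(BJ)/def2-SVP in the gas phase.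

The standard state is the last item on my list. With harmonic modes I now write a barrier of 35.6 kcal/mol in free energy (harmonic, 1 M) above the reactant at its lowest located minimum at ωB97M-V/def2-TZVP//B3LYP-D3(BJ)/def2-SVP in the gas phase. With the Grimme treatment I write a barrier of 35.5 kcal/mol in free energy (low modes after Grimme, 1 M) above the reactant at its lowest located minimum at ωB97M-V/def2-TZVP//B3LYP-D3(BJ)/def2-SVP in the gas phase.

From where do I count? This is one molecule, so there are no partners to separate. The minimum at the reactant end of the path is a starting point of its own. Counted from it, the saddle point has a barrier of 37.1 kcal/mol in electronic energy above the minimum at the reactant end of the path at ωB97M-V/def2-TZVP//B3LYP-D3(BJ)/def2-SVP in the gas phase.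

Where does the step lead?

The step has a 4.2 kcal/mol reaction energy in electronic energy between the minima at the two ends of the path at B3LYP-D3(BJ)/def2-SVP in the gas phase.

The step has an 8.3 kcal/mol reaction energy in electronic energy between the minima at the two ends of the path at ωB97M-V/def2-TZVP//B3LYP-D3(BJ)/def2-SVP in the gas phase.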